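`O=[CH:7][N:5](O)[CH2:1][CH3:3]`

The bonds C3-C7, C1-C3 and N5-C7 are the ones to be made and broken in `O=[CH:7][N:5](O)[CH2:1][CH3:3]>>O[N:5]=[CH2:1].O=[CH:7][CH3:3]`. A class here gathers steps in which the same bonds change; in this step a carbon-carbon bond forms, a carbon-carbon bond breaks, a carbon-nitrogen bond breaks and a carbon-nitrogen single bond becomes a double bond; its fellow members are steps that start from one molecule, from two public data sets, recomputed here. The class takes in which changing bonds share an atom and leaves out all else in a structure; in size the members go up to 10 non-hydrogen atoms.

The reactant `[CH3:3][CH2:1][N:5](O)[CH:7]=O` is an amide of formic acid in which the nitrogen N5 carries three groups: a hydroxyl group, an ethyl group attached through C1, and a formyl group attached through its carbon C7. C7 bears a doubly bonded oxygen and one hydrogen. C1 is a methylene carbon with two hydrogens, and it is joined to the methyl carbon C3, which bears three hydrogens. As drawn, the molecule has no formal charge on any atom. The four reacting atoms make up the open chain C3, C1, N5, C7, so the atoms to be joined are the two ends of that chain. C3-C7 forms between those ends, while C1-C3 breaks and N5-C7 breaks. At the saddle point the reacting atoms form a ring of four atoms, in the sequence C1, C3, C7, N5. The one molecule gives two. In `[CH2:1]=[N:5]O`, the oxime of formaldehyde, C1-N5 rises to a double bond, and C1 is a methylene end on N5. In `[CH3:3][CH:7]=O`, acetaldehyde, C7 bears the methyl carbon C3 where N5 stood.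

One level throughout, B3LYP-D3(BJ)/def2-SVP, geometries and harmonic frequencies included; 298.15 K, an ideal gas at 1 atm; in this class one molecule passes through the saddle point; each barrier is taken from the minimum at the reactant end of the path. To the electronic barrier are added the changes in zero-point energy and thermal enthalpy and the entropy term, which is minus the temperature times the change in entropy. This step's barrier goes from 98.9 kcal/mol in electronic energy to 95.6 kcal/mol in free energy: by -3.3 kcal/mol. 151 steps of the class are counted: their median correction is -3.0 kcal/mol, and four of five run from -4.1 kcal/mol to -1.5 kcal/mol; this step's correction lies inside that range. An estimate for a further step of the class: its electronic barrier with 3.0 kcal/mol taken off, give or take 1.5 kcal/mol; at least four counted steps in five bear that out. Checked on this step itself: 95.9 kcal/mol from the rule, 95.6 kcal/mol from the calculation, a distance of 0.3 kcal/mol, inside the margin.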